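The reaction as drawn is `CS(=O)(=O)[N:4]=[N+:7]=[N-:3].c1cc(C[C:1]#[CH:5])co1>>CS(=O)(=O)[n:4]1[n:7][n:3][cH:5][c:1]1Cc1ccoc1`. In the azide, N4 carries the methanesulfonyl group, N7 is the central nitrogen and N3 is the terminal nitrogen. In the alkyne, C1 carries a methylene group that leads to a furan ring, while C5 carries a hydrogen atom. The new bonds are N4-C1 and N3-C5. The product holds a five-membered ring of three nitrogen atoms and two carbon atoms. As drawn, from left to right, this step is a 1,3-dipolar cycloaddition of an azide to an alkyne.

The forecaster reasoned that both partners would lose pi bonding and that the azide would have to bend. The methanesulfonyl group should activate the azide, and an early asynchronous transition state should keep that cost in check. The forecaster reasoned that the reaction would release energy because two weak pi bonds would be traded for two sigma bonds and an aromatic ring would form. The sulfonyl group on the ring nitrogen should do little to offset this.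

Unless something else is named, barriers are counted from the separated molecules and given in electronic energy, in the gas phase, at ωB97M-V/def2-TZVP//B3LYP-D3(BJ)/def2-SVP. The calculation finds a 15.0 kcal/mol barrier above the separated molecules, in electronic energy at ωB97M-V/def2-TZVP//B3LYP-D3(BJ)/def2-SVP in the gas phase. On the height of the saddle point, the blind forecast of 22.0 kcal/mol for the barrier in electronic energy above the separated molecules at ωB97M-V/def2-TZVP//B3LYP-D3(BJ)/def2-SVP in the gas phase proved 7.0 kcal/mol too high.

Vibrational terms come next. The first correction yields a 15.9 kcal/mol barrier above the separated molecules, in electronic energy with zero-point energy at ωB97M-V/def2-TZVP//B3LYP-D3(BJ)/def2-SVP in the gas phase. The next one yields a 15.4 kcal/mol barrier above the separated molecules, in enthalpy at ωB97M-V/def2-TZVP//B3LYP-D3(BJ)/def2-SVP in the gas phase. The step to free energy then brings a 29.7 kcal/mol barrier above the separated molecules, in free energy (harmonic, 1 atm) at ωB97M-V/def2-TZVP//B3LYP-D3(BJ)/def2-SVP in the gas phase. At B3LYP-D3(BJ)/def2-SVP in the gas phase, free energy (harmonic, 1 atm) in place of electronic energy raises the barrier, counted from the separated molecules, by 14.7 kcal/mol. The treatment of low modes after Grimme gives each vibration an entropy between that of a harmonic oscillator and that of a free rotor, closer to the rotor the softer the vibration, and it leaves zero-point energy and enthalpy harmonic. This treatment gives a 30.2 kcal/mol barrier above the separated molecules, in free energy (low modes after Grimme, 1 atm) at ωB97M-V/def2-TZVP//B3LYP-D3(BJ)/def2-SVP in the gas phase. The other standard state gives a 27.8 kcal/mol barrier above the separated molecules, in free energy (harmonic, 1 M) at ωB97M-V/def2-TZVP//B3LYP-D3(BJ)/def2-SVP in the gas phase. Both changes applied give a 28.3 kcal/mol barrier above the separated molecules, in free energy (low modes after Grimme, 1 M) at ωB97M-V/def2-TZVP//B3LYP-D3(BJ)/def2-SVP in the gas phase.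

The structures can also be kept while the method changes. Keeping the structures of the saddle point and of the minima on both sides as B3LYP-D3(BJ)/def2-SVP gave them, the barrier in electronic energy above the separated molecules in the gas phase is 7.3 kcal/mol at B3LYP-D3(BJ)/def2-SVP, 16.0 kcal/mol at B3LYP/6-31G(d), 12.2 kcal/mol at M06-2X/6-31G(d), 13.4 kcal/mol at ωB97X-D/6-311+G(d,p) and 15.0 kcal/mol at ωB97M-V/def2-TZVP. Against the geometry's own level, from B3LYP-D3(BJ)/def2-SVP to B3LYP/6-31G(d)//B3LYP-D3(BJ)/def2-SVP the barrier, counted from the separated molecules, rises by 8.7 kcal/mol; both barriers are in electronic energy in the gas phase. In the same comparison, from B3LYP-D3(BJ)/def2-SVP to M06-2X/6-31G(d)//B3LYP-D3(BJ)/def2-SVP the barrier, counted from the separated molecules, rises by 4.9 kcal/mol; both barriers are in electronic energy in the gas phase. Likewise, from B3LYP-D3(BJ)/def2-SVP to ωB97X-D/6-311+G(d,p)//B3LYP-D3(BJ)/def2-SVP the barrier, counted from the separated molecules, rises by 6.1 kcal/mol; both barriers are in electronic energy in the gas phase.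

Solvent models come last. For the first of them, the barrier, counted from the separated molecules, rises by 3.8 kcal/mol on the way from the gas phase into a conductor-like polarizable continuum model of acetonitrile, at B3LYP-D3(BJ)/def2-SVP, in electronic energy. Next, the barrier, counted from the separated molecules, rises by 2.7 kcal/mol on the way from the gas phase into the SMD (solvation model based on density) continuum model of acetonitrile, at B3LYP-D3(BJ)/def2-SVP, in electronic energy. Finally, the barrier, counted from the separated molecules, rises by 2.2 kcal/mol on the way from the gas phase into a conductor-like polarizable continuum model of toluene, at B3LYP-D3(BJ)/def2-SVP, in electronic energy.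

The path ends at the ring. The double-zeta calculation gives a -61.3 kcal/mol reaction energy between the minima at the two ends of the path, in electronic energy at B3LYP-D3(BJ)/def2-SVP in the gas phase. The triple-zeta calculation gives a -61.7 kcal/mol reaction energy between the minima at the two ends of the path, in electronic energy at ωB97M-V/def2-TZVP//B3LYP-D3(BJ)/def2-SVP in the gas phase. The free partners show a -68.9 kcal/mol reaction energy between the separate, relaxed molecules of the two sides, in electronic energy at ωB97M-V/def2-TZVP//B3LYP-D3(BJ)/def2-SVP in the gas phase. The blind forecast of -60.0 kcal/mol for the reaction energy in electronic energy between the separate, relaxed molecules of the two sides at ωB97M-V/def2-TZVP//B3LYP-D3(BJ)/def2-SVP in the gas phase proved 8.9 kcal/mol too high.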